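The question is which bonds change in `Cl[C:3]#[CH:9].C[B:1](Cl)[Cl:8]>>C[B:1](Cl)[CH:9]=[C:3](Cl)[Cl:8]`, and how its barrier stands in two kinds of calculation. C9-B1 and C3-Cl8 have to be made, and B1-Cl8 has to be broken. The step drawn here, read from left to right, is a haloboration of an alkyne, boron and the halogen adding to one side over four centres. The alkyne is `Cl[C:3]#[CH:9]`: a triple bond joins C9, which carries a hydrogen, to C3, which carries a chlorine. The borane is `C[B:1](Cl)[Cl:8]`: B1 carries a methyl group and two chlorines, and Cl8 is one of these two. As drawn, B1 has three neighbours, and C9 and C3 have two each. The product is `C[B:1](Cl)[CH:9]=[C:3](Cl)[Cl:8]`. In it, C9-C3 drops to a double bond. C9 now bears boron and hydrogen, C3 bears two chlorines, and B1 bears the methyl group and one chlorine. Counted from the separated molecules: electronic energies, gas phase, geometries from B3LYP-D3(BJ)/def2-SVP throughout. This step's barrier reads 20.7 kcal/mol at B3LYP/def2-SVP and 14.4 kcal/mol at B3LYP-D3(BJ)/def2-SVP, a move by -6.3 kcal/mol. In its class 87 steps are computed alike, median move -8.4 kcal/mol; eight of ten of those steps lie between -11.2 kcal/mol and -6.3 kcal/mol: this step lies at the upper edge of that span. For a next step of this class computed alike, add the class's median to its barrier at B3LYP/def2-SVP and allow 2.8 kcal/mol either way for the barrier at B3LYP-D3(BJ)/def2-SVP: among the steps counted the allowance covered eight of ten or more. Before anything is added, this step's two barriers stand 6.3 kcal/mol apart; the sum with the median, 12.3 kcal/mol, is 2.1 kcal/mol off, within the allowance. This step belongs to the 87 steps counted.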